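Question: for the ring opening `C[C:3]1=[C:9](O)[CH:1](C)[CH2:8]1>>C[C:3](/[C:9](O)=[CH:1]/C)=[CH2:8]`, how far does the barrier move when the same stationary points are evaluated at other levels of theory?

At the saddle point the reacting atoms C1, C8, C3 and C9 form a ring of four atoms, and every bond that changes lies in it. The reactant `C[C:3]1=[C:9](O)[CH:1](C)[CH2:8]1` is a cyclobutene as drawn. C3 carries a methyl group, C9 carries the hydroxyl group, C1 carries a methyl group and a hydrogen, and C8 is a methylene. One bond breaks: C1-C8 breaks, and the carbon ring opens. C1-C9 rises to a double bond. C9-C3 drops to a single bond. C8-C3 rises to a double bond. The product `C[C:3](/[C:9](O)=[CH:1]/C)=[CH2:8]` is an open chain in which C8 has become a terminal methylene end and the hydroxyl group still stands on C9.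

The saddle point and the minima on both sides of it were optimised once, and every other level is a single point on those geometries. As for the convention of all energies below, the level is B3LYP-D3(BJ)/def2-SVP in the gas phase and the energies are given in electronic energy, unless something else is named; a barrier is counted from the minimum at the reactant end of the path.

Three things are open. What does the dispersion term do to the barrier? What does each of the two levels with the other basis set do to it? And how high is the barrier at each level?

The dispersion term comes first: at B3LYP-D3(BJ)/def2-SVP, in electronic energy, the D3(BJ) dispersion term moves the barrier, counted from the minimum at the reactant end of the path, by 0.4 kcal/mol, which counts as about the same.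

Next come the two other levels, each taken from the level of the geometry. For the one, going from B3LYP-D3(BJ)/def2-SVP to M06-2X/def2-TZVP//B3LYP-D3(BJ)/def2-SVP, in electronic energy in the gas phase, raises the barrier, counted from the minimum at the reactant end of the path, by 2.5 kcal/mol. For the other, going from B3LYP-D3(BJ)/def2-SVP to ωB97M-V/def2-TZVP//B3LYP-D3(BJ)/def2-SVP, in electronic energy in the gas phase, raises the barrier, counted from the minimum at the reactant end of the path, by 2.7 kcal/mol.

Now the barriers themselves, in the same order of levels. The level of the geometry yields a barrier in electronic energy above the minimum at the reactant end of the path at B3LYP-D3(BJ)/def2-SVP in the gas phase that comes to 34.5 kcal/mol. With the dispersion term left out, the ring opening has a barrier in electronic energy above the minimum at the reactant end of the path at B3LYP/def2-SVP//B3LYP-D3(BJ)/def2-SVP in the gas phase that comes to 35.0 kcal/mol. The third level in the row brings a barrier in electronic energy above the minimum at the reactant end of the path at M06-2X/def2-TZVP//B3LYP-D3(BJ)/def2-SVP in the gas phase that comes to 37.1 kcal/mol. At the fourth, the calculation finds a barrier in electronic energy above the minimum at the reactant end of the path at ωB97M-V/def2-TZVP//B3LYP-D3(BJ)/def2-SVP in the gas phase that comes to 37.2 kcal/mol.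

What remains is the energy between the two minima, again level by level. The opening of the ring comes with a reaction energy of -6.1 kcal/mol in electronic energy between the minima at the two ends of the path at B3LYP-D3(BJ)/def2-SVP in the gas phase. The single point beside it has a reaction energy of -5.7 kcal/mol in electronic energy between the minima at the two ends of the path at B3LYP/def2-SVP//B3LYP-D3(BJ)/def2-SVP in the gas phase. Then comes a reaction energy of -5.6 kcal/mol in electronic energy between the minima at the two ends of the path at M06-2X/def2-TZVP//B3LYP-D3(BJ)/def2-SVP in the gas phase. The row closes with a reaction energy of -4.2 kcal/mol in electronic energy between the minima at the two ends of the path at ωB97M-V/def2-TZVP//B3LYP-D3(BJ)/def2-SVP in the gas phase.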